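Question: for the addition of `[N-:9]=[N+:5]=[O:6]` to `COC(=O)[C:8]1=[CH:7]C(=O)C=CC1=O`, what does the phrase "the barrier" stand for, and which numbers can carry that name?

The reacting atoms form a ring of five at the transition state: O6, N5 and N9 of the triatomic partner, C7 and C8 of the quinone. The labelled reaction is `[N-:9]=[N+:5]=[O:6].COC(=O)[C:8]1=[CH:7]C(=O)C=CC1=O>>COC(=O)[C@@:8]12C(=O)C=CC(=O)[C@@H:7]1[O:6][N:5]=[N:9]2`. Two bonds form, O6-C7 and N9-C8. C8 bears the methyl ester group and C7 bears a hydrogen. C7-C8 and N5-O6 each drop to a single bond, and the product `COC(=O)[C@]12N=NO[C@H]1C(=O)C=CC2=O` holds the new five-membered ring joined to the six-membered carbon ring along C7-C8. How high does this one saddle point lie, and how does the answer depend on the kind of energy that is quoted?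

A convention comes before any number: the level is ωB97M-V/def2-TZVP//B3LYP-D3(BJ)/def2-SVP in the gas phase and the energies are given in electronic energy, unless something else is named; a barrier is counted from the separated molecules. Under that convention the calculation gives a 29.6 kcal/mol barrier in electronic energy above the separated molecules at ωB97M-V/def2-TZVP//B3LYP-D3(BJ)/def2-SVP in the gas phase.

The next kind of energy includes the zero-point energy. Zero-point energy is the vibrational energy that a molecule keeps even in its lowest vibrational state. With that term included, the same saddle point stands at a 30.0 kcal/mol barrier in electronic energy with zero-point energy above the separated molecules at ωB97M-V/def2-TZVP//B3LYP-D3(BJ)/def2-SVP in the gas phase. As for the size of this step, going from electronic energy to electronic energy with zero-point energy at B3LYP-D3(BJ)/def2-SVP in the gas phase moves the barrier, counted from the separated molecules, by 0.4 kcal/mol, which counts as about the same.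

Next comes the enthalpy, where the computed value is a 29.3 kcal/mol barrier in enthalpy above the separated molecules at ωB97M-V/def2-TZVP//B3LYP-D3(BJ)/def2-SVP in the gas phase. Here, going from electronic energy to enthalpy at B3LYP-D3(BJ)/def2-SVP in the gas phase moves the barrier, counted from the separated molecules, by 0.3 kcal/mol, which counts as about the same.

The free energy is the following kind. In the harmonic treatment, going from electronic energy to free energy (harmonic, 1 atm) at B3LYP-D3(BJ)/def2-SVP in the gas phase raises the barrier, counted from the separated molecules, by 11.9 kcal/mol. The result is a 41.5 kcal/mol barrier in free energy (harmonic, 1 atm) above the separated molecules at ωB97M-V/def2-TZVP//B3LYP-D3(BJ)/def2-SVP in the gas phase.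

What does the treatment of the low modes do to this number? Handled after Grimme, the vibrations lead to a 41.7 kcal/mol barrier in free energy (low modes after Grimme, 1 atm) above the separated molecules at ωB97M-V/def2-TZVP//B3LYP-D3(BJ)/def2-SVP in the gas phase.

The standard state remains. With the Grimme treatment kept, the saddle point has a 39.8 kcal/mol barrier in free energy (low modes after Grimme, 1 M) above the separated molecules at ωB97M-V/def2-TZVP//B3LYP-D3(BJ)/def2-SVP in the gas phase. Back in the harmonic treatment, the answer closes with a 39.6 kcal/mol barrier in free energy (harmonic, 1 M) above the separated molecules at ωB97M-V/def2-TZVP//B3LYP-D3(BJ)/def2-SVP in the gas phase.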